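Which bonds change in `C[C:1](N)(/[CH:4]=[CH:7]\[NH2:3])[CH3:6]>>[H]/[N:3]=[CH:7]/[CH:4]=[C:1](\C)N.[CH4:6]`, and what do I allow for on the barrier of a next step like it?

C6-H3 has to be made, and N3-H3 and C1-C6 have to be broken. In this step a carbon-hydrogen bond forms, a carbon-carbon bond breaks, a hydrogen-nitrogen bond breaks, a carbon-carbon single bond becomes a double bond, a carbon-nitrogen single bond becomes a double bond and a carbon-carbon double bond becomes a single bond; the steps of its class, steps that start from one molecule, taken from a public data set and computed anew, all share this pattern of bonds between the same elements. The class takes in which changing bonds share an atom and leaves out all else in a structure; in size the members go up to 9 non-hydrogen atoms.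

Start with the reactant, a single open-chain molecule. C1 is a saturated carbon that bears an amino group, the methyl carbon C6, a second methyl group and the alkene carbon C4. C4 carries one hydrogen and a double bond to C7, and C7 carries one hydrogen and the amino nitrogen N3. N3 has two hydrogens, one of them H3. As drawn, C1 and N3 stand cis across the C4-C7 double bond. H3 is the hydrogen that leaves N3, and C6 is the carbon that leaves C1. These two meet in methane, one of the two products, where H3 is the fourth hydrogen on C6. At the saddle point the reacting atoms C1, C4, C7, N3, H3 and C6 form a ring of six atoms. The other product is an open chain with new double bonds: N3-C7 rises to a double bond, C1-C4 rises to a double bond, and C4-C7 drops to a single bond. N3 is now an imine nitrogen with a single hydrogen, and C1 is now an alkene carbon that bears the amino group and one methyl group.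

Geometries from B3LYP-D3(BJ)/def2-SVP; on them electronic energies in the gas phase, barriers from the minimum at the reactant end of the path. This step's barrier is 47.9 kcal/mol at B3LYP-D3(BJ)/def2-SVP and 56.2 kcal/mol at ωB97M-V/def2-TZVP: it moves by +8.3 kcal/mol. For that change the class's median is +6.8 kcal/mol over 30 steps computed alike; eight of ten lie between +3.5 kcal/mol and +9.2 kcal/mol; this step lies inside that span. For a next step of this class computed alike, add the class's median to its barrier at B3LYP-D3(BJ)/def2-SVP and allow 3.3 kcal/mol either way for the barrier at ωB97M-V/def2-TZVP: the sum lay that near in eight of ten or more of the steps counted. If nothing is added, this step's barrier at B3LYP-D3(BJ)/def2-SVP is 8.3 kcal/mol off the one at ωB97M-V/def2-TZVP; adding the median gives 54.7 kcal/mol and leaves 1.5 kcal/mol: within the allowance. This step is itself among the 30 steps counted.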